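`O=[c:3]1[o:5][c:9](-c2ccc(-c3cccc(F)c3)o2)[n:4][s:2]1`

When you say "the barrier" of this step, which number do you actually mean?

Let's begin with the molecule as drawn. It has a five-membered ring made of S2, C3, O5, C9 and N4. C3 sits between S2 and O5 and carries a carbonyl oxygen outside the ring. C9 sits between O5 and N4 and carries a furan ring, which in turn bears a fluorophenyl group. N4 and S2 are bonded to each other, which closes the ring.

Here is the step: `O=[c:3]1[o:5][c:9](-c2ccc(-c3cccc(F)c3)o2)[n:4][s:2]1>>O=[C:3]=[O:5].Fc1cccc(-c2ccc([C:9]#[N+:4][S-:2])o2)c1`

As drawn, from left to right, this step is a loss of carbon dioxide from a 1,3,4-oxathiazol-2-one to a nitrile sulfide.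

Two bonds break, C9-O5 and S2-C3. C3 leaves with both of its oxygens. On the other side, C9, N4 and S2 stay joined as a chain, with a formal plus charge on N4 and a formal minus charge on S2.

That leaves several open questions. How high is the saddle point between these two sides? Does its height stay the same from one kind of energy to the next? From which minimum is it counted? And where does the step end?

We need a convention before any number. Energies are given in electronic energy at ωB97M-V/def2-TZVP//B3LYP-D3(BJ)/def2-SVP in the gas phase, unless something else is named, and a barrier is counted from the reactant at its lowest located minimum.

On that footing, the step has a barrier of 43.4 kcal/mol in electronic energy above the reactant at its lowest located minimum at ωB97M-V/def2-TZVP//B3LYP-D3(BJ)/def2-SVP in the gas phase.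

Now we walk through the kinds of energy. The first stop brings in vibrations at their zero point, and there the calculation has a barrier of 41.2 kcal/mol in electronic energy with zero-point energy above the reactant at its lowest located minimum at ωB97M-V/def2-TZVP//B3LYP-D3(BJ)/def2-SVP in the gas phase.

The next stop shows a barrier of 41.8 kcal/mol in enthalpy above the reactant at its lowest located minimum at ωB97M-V/def2-TZVP//B3LYP-D3(BJ)/def2-SVP in the gas phase.

The free energy of activation is the difference in Gibbs energy between the saddle point and the starting minimum, and it is the quantity that enters a rate.

For this step the harmonic treatment yields a barrier of 39.3 kcal/mol in free energy (harmonic, 1 atm) above the reactant at its lowest located minimum at ωB97M-V/def2-TZVP//B3LYP-D3(BJ)/def2-SVP in the gas phase.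

Seen as a shift, going from electronic energy to free energy (harmonic, 1 atm) at B3LYP-D3(BJ)/def2-SVP in the gas phase lowers the barrier, counted from the reactant at its lowest located minimum, by 4.1 kcal/mol.

The low modes are the next choice, and with them the step has a barrier of 40.1 kcal/mol in free energy (low modes after Grimme, 1 atm) above the reactant at its lowest located minimum at ωB97M-V/def2-TZVP//B3LYP-D3(BJ)/def2-SVP in the gas phase.

The standard state is the last choice. Switching it brings a barrier of 39.3 kcal/mol in free energy (harmonic, 1 M) above the reactant at its lowest located minimum at ωB97M-V/def2-TZVP//B3LYP-D3(BJ)/def2-SVP in the gas phase and a barrier of 40.1 kcal/mol in free energy (low modes after Grimme, 1 M) above the reactant at its lowest located minimum at ωB97M-V/def2-TZVP//B3LYP-D3(BJ)/def2-SVP in the gas phase.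

What about the starting point? Only one molecule enters this step, so there is no pair of partners to separate. The path has its own minimum at the reactant end, and counting from there the calculation arrives at a barrier of 43.4 kcal/mol in electronic energy above the minimum at the reactant end of the path at ωB97M-V/def2-TZVP//B3LYP-D3(BJ)/def2-SVP in the gas phase.

Finally, where does the step lead?

The calculation finds a reaction energy in electronic energy between the minima at the two ends of the path at B3LYP-D3(BJ)/def2-SVP in the gas phase that comes to 7.7 kcal/mol.

The step shows a reaction energy in electronic energy between the minima at the two ends of the path at ωB97M-V/def2-TZVP//B3LYP-D3(BJ)/def2-SVP in the gas phase that comes to 17.9 kcal/mol.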